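The question is how high the barrier of the step `COC(=O)[N:1]=[N+:9]=[N-:4].CO[C:8](C)=[CH2:2]>>COC(=O)[N:1]1[N:9]=[N:4][CH2:2][C@@:8]1(C)OC` lies and what its transition state looks like. The forecaster could see the structures, the bonds that change, the level and the medium, and it could see no number of the calculation. As drawn, from left to right, this step is a 1,3-dipolar cycloaddition of an azide to an alkene. Partner A is `COC(=O)[N:1]=[N+:9]=[N-:4]`, which bears N1, N4 and N9, and partner B is `[CH2:2]=[C:8](C)OC`, which bears C2 and C8. N1 carries the ester group, C8 carries a methyl group and a methoxy group, and C2 is a methylene end. N1-C8 and N4-C2 form, and a ring of five atoms closes in the product.

The forecaster reasoned that the ester group on N1 would pull density out of partner A. It reasoned that the methoxy group on C8 would push density into the double bond of partner B. From the structures one would expect C2 to be the nucleophilic end of partner B and N4 the electrophilic end of partner A. The forecaster concluded that the drawn pairing of N4 with C2 and N1 with C8 would suit these polarities. A charge-transfer component should then stabilise the transition state, and the barrier should lie below that of an unactivated azide with an unactivated alkene. N4-C2 would join the two most reactive atoms, so it should be the advanced bond and comparatively short. The forecaster judged N1 and C8 to be the less reactive ends of their fragments. It expected N1-C8 to lag and stay long because of the methyl and methoxy groups on C8. The geometry should then stay close to the separated molecules, and the transition state should lie early.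

From here on, the setting, unless another is named: electronic energy, ωB97M-V/def2-TZVP//B3LYP-D3(BJ)/def2-SVP, the gas phase, with a barrier measured from the separated molecules. In the calculation the path has a single stage, and the saddle point has a single imaginary frequency of 241i cm-1. Across the whole step the calculation gives a reaction energy of -29.2 kcal/mol at ωB97M-V/def2-TZVP//B3LYP-D3(BJ)/def2-SVP in the gas phase, in electronic energy, between the separate, relaxed molecules of the two sides. The climb to the saddle point comes out as a barrier of 19.0 kcal/mol at ωB97M-V/def2-TZVP//B3LYP-D3(BJ)/def2-SVP in the gas phase, in electronic energy, above the separated molecules. The blind forecast of 15.0 kcal/mol for the barrier in electronic energy above the separated molecules at ωB97M-V/def2-TZVP//B3LYP-D3(BJ)/def2-SVP in the gas phase was 4.0 kcal/mol too low.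

Now the geometry of that saddle point. The optimised structure has an N4-C2 distance of 2.05 Å at the transition state. The forecast of 2.05 Å for N4-C2 was exactly right, which counts as a hit. The other forming bond stands at an N1-C8 distance of 2.41 Å. The forecast of 2.45 Å for N1-C8 was 0.04 Å too long, which counts as a hit. The ring then closes with an N1-C8 distance of 1.49 Å at the product end of the path and an N4-C2 distance of 1.47 Å.

On the frontier orbitals, the gap from the HOMO of partner A to the LUMO of partner B at B3LYP-D3(BJ)/def2-SVP, 9.0 eV, is larger than the gap from the HOMO of partner B to the LUMO of partner A at B3LYP-D3(BJ)/def2-SVP, 4.5 eV. By bond order is meant the Wiberg bond order in the IAO basis, by charge the IAO charge, at B3LYP-D3(BJ)/def2-SVP. In those terms the saddle point carries an N4-C2 bond order of 0.43 at the transition state and an N1-C8 bond order of 0.17. The bonds already present in the partners stand at an N1-N9 bond order of 1.30, an N9-N4 bond order of 2.10 and a C8-C2 bond order of 1.43. N4-C2 stands at 42% of its change in bond order, and N1-C8 stands at 18% of its change in bond order. The two forming bonds have made 30% of their change in bond order on average. The blind forecast that the transition state would be early holds: the saddle point is early.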